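`CC(C)(Br)[C:3]#[CH:2].C[BH:1]C>>CC(C)(Br)/[CH:3]=[CH:2]/[B:1](C)C`

`CCOC(C)(C)[C:3]#[CH:2].C[BH:1]C>>CCOC(C)(C)/[CH:3]=[CH:2]/[B:1](C)C`

The pair shown is made of two reactions of a single class: from left to right as drawn, a hydroboration of an alkyne by a free monomeric borane, boron and hydrogen adding to one side over four centres each time.

The left-hand side of the bromo member and that of the ethoxy member hold the same borane, in which B1 carries two methyl groups and H1. Beside it stands a terminal alkyne, with C2 at the open end of the triple bond and C3 joined to a saturated carbon that bears two methyl groups. The right-hand side of each member is a single molecule, an alkene with the dimethylboryl group on C2. Two bonds stand on the right-hand side that the left-hand side lacks: C2-B1 and C3-H1. The B1-H1 bond is gone, and C2-C3, drawn triple on the left-hand side, is drawn double on the right-hand side. The one group changed from member to member sits on the saturated carbon: a bromine atom in the bromo member, an ethoxy group bound through its oxygen in the ethoxy member. That carbon is next to C3, and its bonds do not change. On both sides of each reaction, then, the changed group stands on the neighbour of C3, two bonds from C3 and three from C2.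

The four numbers rest on the structures optimised at B3LYP-D3(BJ)/def2-SVP; both reaction energies are defined alike: the difference between the separate, relaxed molecules of the two sides, with the left-hand side subtracted; a difference of 1.0 kcal/mol or less is too close to call; above that, the lower reaction energy is the more negative or less positive one; gas phase and electronic energy are common to the four reaction energies.

For the reaction energy at B3LYP-D3(BJ)/def2-SVP the calculation returns -56.8 kcal/mol for the bromo member and -55.3 kcal/mol for the ethoxy member: the bromo member is lower in reaction energy by 1.5 kcal/mol.

The bromo member has a reaction energy of -53.3 kcal/mol at ωB97M-V/def2-TZVP, the ethoxy member one of -51.7 kcal/mol; the bromo member's reaction energy is the lower of the two, by 1.6 kcal/mol.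

Subtracting the bromo member's reaction energy from the ethoxy member's gives the energy of a formal exchange: the ethoxy member's reaction forwards, the bromo member's backwards.

As the level changes, the bromo member's reaction energy shifts by +3.5 kcal/mol, the ethoxy member's by +3.6 kcal/mol; the difference was +1.5 kcal/mol and becomes +1.6 kcal/mol: a change of 0.1 kcal/mol.

From 50 reactions of this class 75 pairs were formed and counted: the median sizes are 3.6 kcal/mol for the shift of a reaction energy and 0.3 kcal/mol for the change of a difference; in eight pairs out of ten the change stays at 0.7 kcal/mol or less; 50 pairs can be ranked at B3LYP-D3(BJ)/def2-SVP, and at ωB97M-V/def2-TZVP the ranking is unchanged in 47, reversed in none and lost, as too close, in 3; this pair was itself counted.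

For a pair of the class that was not counted, estimate the difference at ωB97M-V/def2-TZVP by the one at B3LYP-D3(BJ)/def2-SVP; eight times out of ten the two lie within 0.7 kcal/mol; of the 50 ranked pairs the ranking survives in 47; the 0.3 kcal/mol of a difference compares with 3.6 kcal/mol for a reaction energy on its own: at least double; whether either level is right in itself, these counts do not say.

The rule, applied to this pair, misses by 0.1 kcal/mol, within the 0.7 kcal/mol allowed; at B3LYP-D3(BJ)/def2-SVP as at ωB97M-V/def2-TZVP, the lower reaction energy belongs to the bromo member.

How often such an estimate holds was counted on some computed cases of the class; for further cases it may hold less often.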